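The reaction as drawn: `Br[C:5]([CH:8]=[CH2:3])=[CH2:6].C[C:1](C=O)=[CH2:7]>>C[C@:1]1(C=O)[CH2:6][C:5](Br)=[CH:8][CH2:3][CH2:7]1`. In `[CH2:3]=[CH:8][C:5](=[CH2:6])Br` the bromine sits on C5, an inner carbon of the diene, right next to the methylene end C6. The other methylene end, C3, is bonded to C8, and C8 carries hydrogen alone. In `[CH2:7]=[C:1](C)C=O`, C1 carries a methyl group and a formyl group, and C7 is a methylene end. Two bonds form, C3-C7 and C6-C1, so the product is a six-membered ring. C1 keeps its methyl and formyl groups, and C5 keeps its bromine. C8-C5 rises to a double bond, while C3-C8, C5-C6 and C7-C1 each drop to a single bond.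

The step drawn here, read from left to right, is a Diels-Alder reaction.

The saddle point and the minima on both sides were optimised at B3LYP-D3(BJ)/def2-SVP, and every other level here is a single point on those geometries. At the saddle point the reacting atoms form a ring of six atoms, exo with formyl as the reference group, and s-cis for the carbonyl group on C1. How high is the barrier for this step, and how far does that number differ from level to level? And how much energy comes out when the ring has closed?

What follows is electronic energy at B3LYP-D3(BJ)/def2-SVP in the gas phase, with each barrier counted from the separated molecules, wherever nothing else is named. For the barrier, the barrier in electronic energy above the separated molecules in the gas phase, always with the saddle point and the minima on both sides as optimised at B3LYP-D3(BJ)/def2-SVP, comes to 12.3 kcal/mol at B3LYP-D3(BJ)/def2-SVP, 21.3 kcal/mol at B3LYP/6-31G(d), 22.2 kcal/mol at B3LYP/def2-SVP, 15.0 kcal/mol at M06-2X/6-31G(d), 18.7 kcal/mol at M06-2X/def2-TZVP and 19.7 kcal/mol at ωB97M-V/def2-TZVP.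

Now the reaction energies. The geometry's own level gives a reaction energy of -43.4 kcal/mol between the separate, relaxed molecules of the two sides, in electronic energy at B3LYP-D3(BJ)/def2-SVP in the gas phase. The first single point gives a reaction energy of -35.1 kcal/mol between the separate, relaxed molecules of the two sides, in electronic energy at B3LYP/6-31G(d)//B3LYP-D3(BJ)/def2-SVP in the gas phase. Next comes a reaction energy of -34.9 kcal/mol between the separate, relaxed molecules of the two sides, in electronic energy at B3LYP/def2-SVP//B3LYP-D3(BJ)/def2-SVP in the gas phase. The third single point gives a reaction energy of -49.7 kcal/mol between the separate, relaxed molecules of the two sides, in electronic energy at M06-2X/6-31G(d)//B3LYP-D3(BJ)/def2-SVP in the gas phase. The fourth gives a reaction energy of -42.8 kcal/mol between the separate, relaxed molecules of the two sides, in electronic energy at M06-2X/def2-TZVP//B3LYP-D3(BJ)/def2-SVP in the gas phase. The fifth gives a reaction energy of -44.8 kcal/mol between the separate, relaxed molecules of the two sides, in electronic energy at ωB97M-V/def2-TZVP//B3LYP-D3(BJ)/def2-SVP in the gas phase.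

Back to the barrier, one single point at a time, in the same order. For the first, set against B3LYP-D3(BJ)/def2-SVP, B3LYP/6-31G(d)//B3LYP-D3(BJ)/def2-SVP raises the barrier, counted from the separated molecules, by 9.0 kcal/mol; both barriers are in electronic energy in the gas phase. For the second, set against B3LYP-D3(BJ)/def2-SVP, B3LYP/def2-SVP//B3LYP-D3(BJ)/def2-SVP raises the barrier, counted from the separated molecules, by 9.9 kcal/mol; both barriers are in electronic energy in the gas phase. Turning to the third, set against B3LYP-D3(BJ)/def2-SVP, M06-2X/6-31G(d)//B3LYP-D3(BJ)/def2-SVP raises the barrier, counted from the separated molecules, by 2.7 kcal/mol; both barriers are in electronic energy in the gas phase. With the fourth, set against B3LYP-D3(BJ)/def2-SVP, M06-2X/def2-TZVP//B3LYP-D3(BJ)/def2-SVP raises the barrier, counted from the separated molecules, by 6.4 kcal/mol; both barriers are in electronic energy in the gas phase. Last of all, set against B3LYP-D3(BJ)/def2-SVP, ωB97M-V/def2-TZVP//B3LYP-D3(BJ)/def2-SVP raises the barrier, counted from the separated molecules, by 7.4 kcal/mol; both barriers are in electronic energy in the gas phase.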